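The acetyl(methyl)amino member is `CC(=O)N(C)[C:2]1=[C:1](Cl)[C:3](=[O:4])[C:10](=[O:5])[O:8]1>>CC(=O)N(C)[C:2]([C:1](Cl)=[C:3]=[O:4])=[O:8].[C-:10]#[O+:5]`, the isopropyl member `CC(C)[C:2]1=[C:1](Cl)[C:3](=[O:4])[C:10](=[O:5])[O:8]1>>CC(C)[C:2]([C:1](Cl)=[C:3]=[O:4])=[O:8].[C-:10]#[O+:5]`. The two reactions shown share their class: either one, taken from left to right as drawn, is a loss of carbon monoxide from a furan-2,3-dione to an alpha-oxoketene.

Both members have the same five-membered ring on the left-hand side, made of O8, C2, C1, C3 and C10. In that ring C2 and C1 are joined by a double bond, C1 carries the chlorine, C3 and C10 are carbonyl carbons bearing O4 and O5, and O8 links C10 to C2. The right-hand side of each reaction holds two molecules: an open chain running from C2 through C1 and C3 to O4, with O8 on C2, and carbon monoxide, made up of C10 and O5. Two bonds break, O8-C10 and C10-C3, and the ring is gone. O8-C2 and C3-C1 each rise to a double bond, and C1-C2 drops to a single bond. C10-O5, a double bond on the left-hand side, is a triple bond on the right-hand side. The one group that is changed is the substituent on C2: the acetyl(methyl)amino group, bound through its nitrogen, in the acetyl(methyl)amino member, and the isopropyl group, bound through its central carbon, in the isopropyl member. On each side the group sits on C2, an atom whose bonds to O8 and C1 change; O8-C10 lies next to C2, and C10-C3 further off.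

Either member's reaction energy is a difference between the separate, relaxed molecules of the two sides: right-hand side less left-hand side; only the medium changes; the reaction energies stay electronic and at B3LYP-D3(BJ)/def2-SVP; in the solvent model no structure is relaxed again: reactants and products stand as optimised in the gas phase; which member has the lower, that is the more negative, reaction energy is said only for differences above 1.0 kcal/mol. The acetyl(methyl)amino member's reaction energy in the gas phase amounts to 21.4 kcal/mol, the isopropyl member's to 25.3 kcal/mol; the two differ by 3.9 kcal/mol, with the acetyl(methyl)amino member the lower. In a conductor-like polarizable continuum model of acetonitrile, 24.3 kcal/mol is computed as the reaction energy of the acetyl(methyl)amino member, 27.6 kcal/mol as that of the isopropyl member: the acetyl(methyl)amino member is lower in reaction energy by 3.3 kcal/mol. Run the isopropyl member's reaction forwards and the acetyl(methyl)amino member's backwards, on paper: the energy of that exchange is the isopropyl member's reaction energy less the acetyl(methyl)amino member's. The acetyl(methyl)amino member's reaction energy shifts by +2.9 kcal/mol between the gas phase and the conductor-like model of acetonitrile; the isopropyl member's shifts by +2.3 kcal/mol; the difference was +3.9 kcal/mol and becomes +3.3 kcal/mol: a change of 0.6 kcal/mol. For 387 counted pairs from 281 reactions of the class, a pair's difference changes by a median of 0.4 kcal/mol, against 1.8 kcal/mol for a reaction energy alone, both as sizes; in eight pairs out of ten the change is 1.0 kcal/mol or less; 227 pairs can be ranked in the gas phase, and in the conductor-like model of acetonitrile the ranking is unchanged in 215, reversed in 1 and lost, as too close, in 11; this pair was itself counted for the class. For one more pair from the class, estimate the difference in the conductor-like model of acetonitrile by the one in the gas phase; eight times out of ten the two lie within 1.0 kcal/mol; of the 227 ranked pairs the ranking survives in 215; one reaction energy alone shifts by 1.8 kcal/mol in the median, at least double the 0.4 kcal/mol of a difference; what is measured is the change of medium, not the error of the continuum model. For this pair the rule is off by 0.6 kcal/mol, a miss within the 1.0 kcal/mol that covers eight pairs in ten; the ranking is the same both times: the acetyl(methyl)amino member lies lower in the gas phase and in the conductor-like model of acetonitrile.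

How often such an estimate holds was counted on some computed cases of the class; for further cases it may hold less often.

With the geometries unchanged, a better level, ωB97M-V/def2-TZVP, gives gas-phase reaction energies of +13.4 kcal/mol for the acetyl(methyl)amino member and +19.0 kcal/mol for the isopropyl member.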